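`O=[C:3](O)[NH2:4].C=[CH:8]C`

Start with the ring of four reacting atoms at the saddle point, C8, C3, N4 and H8, and keep those atoms in view as you read the reaction: `O=[C:3](O)[NH2:4].C=[CH:8]C>>C=[C:8](C)[C:3](=O)O.[NH3:4]`. A carbon-carbon bond forms, a hydrogen-nitrogen bond forms, a carbon-hydrogen bond breaks and a carbon-nitrogen bond breaks: this pattern the step shares with the other members of its class, steps that start from two molecules, all from a public data set, all recomputed at one level. Membership goes by the changing bonds and by which of them share an atom, not by what else the molecules bear; the largest member has 10 non-hydrogen atoms.

What are the two molecules? On the left you have carbamic acid, and C3 is its one carbon. C3 bears a carbonyl oxygen, a hydroxyl group and the amino nitrogen N4, and it carries no hydrogen of its own. N4 carries two hydrogens. Beside it you have propene. Which of its carbons reacts? The middle one, C8, and neither end. C8 has a double bond to a methylene end, a single bond to a methyl group and a single bond to H8.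

Which bonds are lost? C3-N4 breaks, which parts the amino nitrogen from the carbonyl carbon. C8-H8 breaks as well, on the middle carbon of propene. And what is new on the right? C8-C3 is a new bond: C8 now bears a carboxylic acid group where H8 stood. H8-N4 is a new bond too: N4 now bears three hydrogens, and you have ammonia as the second product.

The two barriers are taken from the separated molecules; one level serves throughout, B3LYP-D3(BJ)/def2-SVP, for geometries and harmonic frequencies too; free energies are for ideal gases at 1 atm each, 298.15 K; in this class two molecules meet at the saddle point. Zero-point energy, thermal enthalpy and entropy all change on the way up; the first two changes, and minus the temperature times the third, make the electronic barrier a free energy of activation. This step's barrier is 73.5 kcal/mol in electronic energy and 83.4 kcal/mol in free energy: a correction of +9.9 kcal/mol. Two molecules become one unit at the saddle point, so free motion turns into vibration: the entropy term alone comes to +12.7 kcal/mol. In the 130 steps counted for this class the median correction is +9.7 kcal/mol, four in five from +8.3 kcal/mol to +11.2 kcal/mol; this step's correction lies inside that range. An estimate for a further step of the class: its electronic barrier and 9.7 kcal/mol on top, give or take 1.5 kcal/mol; at least four counted steps in five bear that out. The rule's answer for this step is 83.2 kcal/mol, the calculated barrier 83.4 kcal/mol; they part by 0.2 kcal/mol: inside the margin.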